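The reactant `N#C[C:6]1(C#N)[CH2:3][N:1]1c1ccc(C(=O)C(F)(F)F)cc1` is an aziridine, a ring of three atoms. N1 carries an aryl ring, C6 carries two cyano groups, and C3 is a methylene group. Which bonds change? The drawn reaction is `N#C[C:6]1(C#N)[CH2:3][N:1]1c1ccc(C(=O)C(F)(F)F)cc1>>N#C[C-:6](C#N)[N+:1](c1ccc(C(=O)C(F)(F)F)cc1)=[CH2:3]`. C6-C3 breaks, the ring opens, and N1-C3 gains double-bond character. The product has a positive charge drawn on N1 and a negative charge drawn on C6.

What differs between the two reactions? One group, at the para position of the aryl ring on N1. In `N#C[C:6]1(C#N)[CH2:3][N:1]1c1ccc(C(=O)C(F)(F)F)cc1` that group is trifluoroacetyl, and in `N#C[C:6]1(C#N)[CH2:3][N:1]1c1ccc(-c2ccccn2)cc1` it is 2-pyridyl. It stands on no atom that gains or loses a bond, and on no atom next to one: the aryl ring lies between it and N1.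

How should so distant a group reach the barrier? The forecaster reasoned that a positive charge would build on N1 as the ring opens. It expected the side of C6 to be identical in both members, and it judged that the aryl ring would decide the matter by sharing that charge. The trifluoroacetyl group was thought to pull density out of the ring through its fluorines and its carbonyl, which would make the ring a poorer partner for N1. The 2-pyridyl group was thought to pull as well, but the forecaster judged its effect to be much weaker. The forecaster concluded that the 2-pyridyl member would have the lower barrier, and it guessed a size for the gap between the two.

Energies are given in electronic energy at ωB97M-V/def2-TZVP//B3LYP-D3(BJ)/def2-SVP in the gas phase, unless something else is named, and a barrier is counted from the reactant at its lowest located minimum. Concerning the direction, the blind forecast that the 2-pyridyl member would have the lower barrier holds: the barrier in electronic energy above the reactant at its lowest located minimum at ωB97M-V/def2-TZVP//B3LYP-D3(BJ)/def2-SVP in the gas phase for the 2-pyridyl member, 32.3 kcal/mol, is lower than that for the trifluoroacetyl member, 33.5 kcal/mol. The blind forecast of 2.5 kcal/mol for the gap by which the 2-pyridyl member would lie below the other, both barriers taken in electronic energy above the reactant at its lowest located minimum at ωB97M-V/def2-TZVP//B3LYP-D3(BJ)/def2-SVP in the gas phase, came out 1.3 kcal/mol too large, which counts as a hit. Read from the trifluoroacetyl member across to the 2-pyridyl member, the barrier in electronic energy above the reactant at its lowest located minimum at ωB97M-V/def2-TZVP//B3LYP-D3(BJ)/def2-SVP in the gas phase of the 2-pyridyl member lies 1.2 kcal/mol below that of the trifluoroacetyl member.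

What do the two transition states look like? The bond orders are of Wiberg's kind, in the IAO basis, at B3LYP-D3(BJ)/def2-SVP. The bond to ask about is C6-C3, the one that breaks. The share of its change in bond order that C6-C3 has made at the transition state of the trifluoroacetyl member, 59%, and that at the transition state of the 2-pyridyl member, 57%, are about the same. As for the place of each saddle point on its path, the transition state is central in both members.

Where does each step end? The products are the open forms `[CH2:3]=[N+:1](c1ccc(C(=O)C(F)(F)F)cc1)[C-:6](C#N)C#N` for the trifluoroacetyl member and `[CH2:3]=[N+:1](c1ccc(-c2ccccn2)cc1)[C-:6](C#N)C#N` for the 2-pyridyl member, each with a methylene end on N1. The reaction energy in electronic energy between the separate, relaxed molecules of the two sides at ωB97M-V/def2-TZVP//B3LYP-D3(BJ)/def2-SVP in the gas phase for the trifluoroacetyl member, 9.0 kcal/mol, is higher than that for the 2-pyridyl member, 6.4 kcal/mol.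

Finally, the barrier in electronic energy above the reactant at its lowest located minimum at B3LYP-D3(BJ)/def2-SVP in the gas phase for the trifluoroacetyl member, 25.1 kcal/mol, and that for the 2-pyridyl member, 24.1 kcal/mol, are about the same.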